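`C[CH:6]([NH:5]C=O)[CH3:8]`

Which bonds have to be made and broken between C6, C8 and H6, and what becomes of C6-N5? You read that off the reaction as drawn: `C[CH:6]([NH:5]C=O)[CH3:8]>>C[C-:6]=[NH+:5]C=O.[CH4:8]`. A carbon-hydrogen bond forms, a carbon-carbon bond breaks, a carbon-hydrogen bond breaks and a carbon-nitrogen single bond becomes a double bond: this pattern the step shares with the other members of its class, steps that start from one molecule, all from two public data sets, all recomputed alike. The sorting looks at the changing bonds and at which of them share an atom, at nothing beyond in the molecule; the members hold up to 10 non-hydrogen atoms.

What are you looking at? The one starting molecule is a formamide whose nitrogen, N5, carries a hydrogen, the formyl group and an isopropyl group. C6 is the central carbon of that isopropyl group: it bears H6, N5, the methyl carbon C8 and a second methyl group that has no label. Where does H6 go? C6-H6 breaks and C8-H6 forms, with H6 passing from C6 to C8. C8-C6 breaks in the same step, and C8 departs with its own three hydrogens and H6 as a fourth: that is methane, one of the two products. What is new in the other product? C6-N5 rises to a double bond. C6 now bears the second methyl group and a formal negative charge, and N5 bears a formal positive charge. And the reacting atoms at the saddle point? There C6, H6 and C8 form a three-membered ring, and N5 lies outside it.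

Counted from the minimum at the reactant end of the path: electronic energies, gas phase, geometries from B3LYP-D3(BJ)/def2-SVP throughout. 89.7 kcal/mol at M06-2X/def2-TZVP, 89.1 kcal/mol at ωB97M-V/def2-TZVP: this step's barrier moves by -0.6 kcal/mol between the two. That move has a median of -0.3 kcal/mol in its class (94 steps computed alike) and runs from -1.1 kcal/mol to +1.1 kcal/mol in eight of ten: this step lies inside that span. In the median the class hardly moves, by -0.3 kcal/mol: what matters is the allowance; what carries over to a next step computed alike is the barrier at M06-2X/def2-TZVP plus the class's median, with an allowance of 1.4 kcal/mol, as an estimate of the barrier at ωB97M-V/def2-TZVP: the sum lay that near in eight of ten or more of the steps counted. With nothing added this step's barriers at M06-2X/def2-TZVP and at ωB97M-V/def2-TZVP lie 0.6 kcal/mol apart; once the median is added the distance is 0.3 kcal/mol (the sum: 89.4 kcal/mol): within the allowance. This step is one of the 94 steps counted.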